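The bonds that have to be made and broken are named by the labelled atoms of `N[NH:3][CH2:1][NH:9][CH3:7]>>[NH:9]=[CH2:1].N[NH:3][CH3:7]`. A carbon-nitrogen bond forms, two carbon-nitrogen bonds break and a carbon-nitrogen single bond becomes a double bond: this step and the other members of its class, steps that start from one molecule, taken from a public data set and computed anew, share this pattern of bonds. The class takes in which changing bonds share an atom and leaves out all else in a structure; in size the members go up to 10 non-hydrogen atoms. C7-N3 forms, C7-N9 breaks, C1-N3 breaks, and C1-N9 rises to a double bond. The reactant is the open chain `CNCNN`, with labels `N[NH:3][CH2:1][NH:9][CH3:7]`, five non-hydrogen atoms long. One end of the chain is the methyl carbon C7, bonded to N9. N9 bears one hydrogen and is bonded to the methylene carbon C1. C1 bears two hydrogens and is bonded to N3, which bears one hydrogen. The other end of the chain is an unlabelled amino nitrogen on N3, so N3 and this nitrogen form a hydrazine unit. No atom carries a formal charge in any of the three structures. The step gives two molecules: methanimine, `[CH2:1]=[NH:9]`, where C1 bears two hydrogens and N9 one, joined by the new double bond, and methylhydrazine, `[CH3:7][NH:3]N`, where N3 now bears the methyl carbon C7 along with its amino nitrogen and one hydrogen. At the saddle point the reacting atoms C1, N3, C7 and N9 form a ring of four atoms. Geometries from B3LYP-D3(BJ)/def2-SVP; on them electronic energies in the gas phase, barriers from the minimum at the reactant end of the path. 84.2 kcal/mol at B3LYP/def2-SVP, 83.0 kcal/mol at B3LYP-D3(BJ)/def2-SVP: this step's barrier moves by -1.2 kcal/mol between the two. In its class, 162 steps computed alike, the same change comes to -0.7 kcal/mol in the median and to between -1.6 kcal/mol and +0.2 kcal/mol in eight of ten: this step lies inside that span. The class's median move, -0.7 kcal/mol, is smaller than the allowance, so it is the allowance that counts; take the barrier at B3LYP/def2-SVP of a next step computed alike and add the median of its class; the barrier at B3LYP-D3(BJ)/def2-SVP should lie within 0.9 kcal/mol of that: in the class itself that held for eight of ten or more of the steps. If nothing is added, this step's barrier at B3LYP/def2-SVP is 1.2 kcal/mol off the one at B3LYP-D3(BJ)/def2-SVP; adding the median gives 83.5 kcal/mol and leaves 0.5 kcal/mol: within the allowance. This step is itself among the 162 steps counted.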